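How far along its path does the saddle point of this step lie, and where does that stand among the steps of its class?

At the reactant end of the path, before any bond has started to change, the azide and the alkene are still two separate molecules. With labels on the reacting atoms, the step is written `C=C[N:5]=[N+:4]=[N-:8].NC(=O)[CH:1]=[CH2:2]>>C=C[N:5]1[N:4]=[N:8][C@H:1](C(N)=O)[CH2:2]1`. The step drawn here, read from left to right, is a 1,3-dipolar cycloaddition of an azide to an alkene.

The azide is a chain of three nitrogen atoms. N5 carries the vinyl group and is joined to N4 by a double bond. N4, the middle atom, bears a formal positive charge and is joined by a second double bond to N8. N8 is the terminal atom of the chain, bears a formal negative charge and carries no group. The alkene is acrylamide, with its double bond between C1 and C2. C1 carries one hydrogen and the primary amide group, whose carbonyl carbon is bonded directly to C1. C2 is a methylene end with two hydrogens.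

Two bonds form in this step. N5-C2 forms between the nitrogen that bears the vinyl group and the methylene end. N8-C1 forms between the terminal nitrogen and the carbon that bears the amide group. N5-N4 drops to a single bond, and C2-C1 drops to a single bond. N4-N8 is drawn as a double bond on both sides of the arrow.

In the drawn product, N5, N4, N8, C1 and C2 make a ring of five atoms, and the formal charges are gone. N5 bears the vinyl group and is bonded to N4 and C2. C1 bears the amide group and one hydrogen, is bonded to N8 and C2, and is drawn as a stereocentre. C2 is a ring methylene between N5 and C1. N4 and N8 carry no group.

The two new bonds therefore differ at their ends as drawn: N5-C2 links a nitrogen bearing the vinyl group to a carbon bearing two hydrogens, and N8-C1 links a nitrogen bearing no group to a carbon bearing the amide group. At the saddle point the reacting atoms form a ring of five atoms, and the amide carbonyl group is s-cis to the reacting C2-C1 double bond.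

Energies are electronic, at B3LYP-D3(BJ)/def2-SVP in the gas phase, counted from the complex of the two partners; how far a bond has come means the share made of its change in Wiberg bond order between the path's two ends. 17.5 kcal/mol is the barrier, -23.3 kcal/mol the reaction energy. The saddle point has N5-C2 at 2.09 Å (bond order 0.35) and N8-C1 at 2.23 Å (bond order 0.31). On the mean the two forming bonds have come 34% of their way at the saddle point; the 434 steps of its class computed alike show a median of 35%, eight of ten between 26% and 39%: this step lies inside that span. Of these steps the half with a reaction energy of -21.0 kcal/mol or under has its saddle points at a median of 34%, the other half at 37%: in this class the bonds have come less far at the saddle points of the more downhill steps; this step is of the more downhill half. Taken class by class, 87 classes computed alike: the classes' saddle points lie at a median of 27% in the third with the most downhill median reaction energies (-107.9 kcal/mol to -31.5 kcal/mol), 39% in the middle third, 51% in the third at the uphill end (-9.5 kcal/mol to +39.7 kcal/mol); this step's class, at -21.0 kcal/mol, belongs to the middle third; for related steps textbooks know this direction, the more downhill the earlier the saddle point, as the Hammond postulate. A next step of this step's class has 9 points to allow for around the class's median: eight of ten or more of its steps keep within that; less far the more downhill that next step is.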